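The bonds to be made and broken are named here by the atom labels of `C[C:8]1=[CH:5][CH:4]=[CH:6]C1.C[N:7]=[O:1]>>C[C@@:8]12C[C@@H:6]([CH:4]=[CH:5]1)[N:7](C)[O:1]2`. The step drawn here, read from left to right, is a hetero-Diels-Alder reaction of a diene with a heterodienophile. The diene is a methylcyclopentadiene, a ring of five carbons: C8, C5, C4 and C6 carry labels, and the remaining ring atom is an unlabelled methylene that joins C6 to C8. As drawn, C5-C8 and C4-C6 are the double bonds of that ring, and C4-C5 is the single bond between them. C8 bears a methyl group and no hydrogen, while C5, C4 and C6 bear one hydrogen each. The heterodienophile is nitrosomethane, whose N7 bears a methyl group and is doubly bonded to O1. The ends of the diene are C6 and C8, and the ends of its partner are N7 and O1. As drawn, N7 goes to C6 and O1 goes to C8, the carbon with the methyl group. C6-N7 forms and C8-O1 forms. C5-C8 drops to a single bond, C4-C6 drops to a single bond and N7-O1 drops to a single bond, while C4-C5 rises to a double bond. No pair of bonded atoms comes apart in the step as drawn. In the product, a new ring runs through C8, C5, C4, C6, N7 and O1, and the methylene bridges C6 and C8 across it. C8 now bears oxygen, and C6 bears nitrogen; both are drawn as stereocentres. The computed transition state is endo, and at that saddle point the reacting atoms form a ring of six atoms. The geometries come from B3LYP-D3(BJ)/def2-SVP; the barriers, electronic energies in the gas phase, count from the separated molecules. At B3LYP-D3(BJ)/def2-SVP this step's barrier is 2.1 kcal/mol, at B3LYP-D3(BJ)/def2-TZVP 6.3 kcal/mol: a move by +4.2 kcal/mol. Its class, 638 steps computed alike, has a median of +3.9 kcal/mol for that change, with eight of ten from +3.0 kcal/mol to +4.9 kcal/mol: this step lies inside that span. A next step of this class computed alike: its barrier at B3LYP-D3(BJ)/def2-SVP plus the class's median, give or take 1.0 kcal/mol, is what to expect at B3LYP-D3(BJ)/def2-TZVP: it held in eight of ten or more of these steps. Tried on this step: 6.0 kcal/mol expected, 6.3 kcal/mol found at B3LYP-D3(BJ)/def2-TZVP: off by 0.3 kcal/mol, inside the allowance.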